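Which bonds form and break here, you ask? Start from the step itself:

`[Ru:4]<-1([Cl])(=[CH:2]C)(<-[C]2N(C=CN2c2c(cccc2C)C)c2c(cccc2C)C)(<-[CH:1](=[CH2:3]1)COc1cccc([C@]2(NC(c3c2ccnc3)=O)O)c1)[Cl]>>[Ru:4]1([C@H:1]([CH2:3][C@@H:2]1C)COc1cc([C@@]2(c3ccncc3C(=O)N2)O)ccc1)([Cl])(<-[C]1N(c2c(C)cccc2C)C=CN1c1c(cccc1C)C)[Cl]`

As drawn, C2-C3 forms; the side-on hold of the alkene gives way to a bond from C1 to Ru4. What happens here is a cycloaddition of a bound alkene to a ruthenium-carbon double bond.

Now read the metal. The ligands on Ru4 at the start include a dixylyl imidazolylidene carbene and two chloride ligands. Ru4 also holds C2 by a double bond, and C2 carries a methyl group, which makes an ethylidene ligand. The alkene C1-C3 sits on Ru4 as well. C1 carries a methylene group linked through oxygen to a benzene ring, and at its meta position that ring bears a carbon with a hydroxyl group, part of a lactam ring fused to a pyridine ring. The atoms that move are Ru4, C1, C2 and C3, and in the end drawing these four make up one ring, with C2 still carrying its methyl group and C1 its side chain.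

The drawing leaves some questions open. How far has the new bond formed at the top? What happens to the bonds from the metal to C1 and C2? What becomes of C3 and the metal at the finish? Which spin state do the points carry? How tall is the barrier, and where does the step end?

The geometries and energies were taken from OrbMol v2, a neural network potential; OrbMol v2 aims to copy ωB97M-V/def2-TZVPD, and a small network trained at that level on similar steps corrected both geometries and energies. All three points were computed with paired spins, as a singlet.

Take the new bond first. C2-C3 is 2.14 Å at the top and 1.60 Å at the finish. C1-C3 runs from 1.36 Å through 1.41 Å at the top to 1.58 Å. Then the metal. At the top Ru4-C1 is 2.12 Å, at the finish 1.94 Å. Ru4-C2 comes to 1.84 Å at the top, against 1.82 Å at the outset and 1.95 Å at the finish. The angle C2-Ru4-C1 is 107° at the outset, 97° at the top and 89° at the finish. Ru4-C3 passes from 2.28 Å at the top to 2.20 Å at the finish. At the end C3 is within reach of Ru4, a contact that is not drawn.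

Now the energies. Zero-point energy is left out of the electronic energies. Barriers are counted from the starting form, as gas-phase electronic energy. The forward step faces a 1.0 kcal/mol barrier. A single initial conformer stands behind the barrier. The profile then gives 5.5 kcal/mol for the reverse step. The end lies 4.5 kcal/mol below the start. In one direction, forward or back, the barrier is near the method's error.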